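The forecaster could not see a single number from the calculation. It could see the drawn structures and the list of bonds that change, and a synthetic chemist starts from the same place. The step on the page is `CC(=O)OCc1ccc[c:1]([C:9](=O)[N:7]=[N+:5]=[N-:3])c1>>CC(=O)OCc1ccc[c:1]([N:7]=[C:9]=O)c1.[N:5]#[N:3]`. As drawn, from left to right, this step is a Curtius rearrangement.

Read the left side first. A benzene ring carries two groups in a meta relationship. One is the acetoxymethyl group, an ester tied to the ring through a methylene. The other is the acyl azide: ring carbon C1 is bonded to the carbonyl carbon C9, and C9 is bonded to the nitrogen chain N7, N5, N3. On the right side N7 is bonded to C1, C9 stands between N7 and its oxygen, and N5 and N3 have left as `[N:5]#[N:3]`. The ester end is drawn the same on both sides. The work is done by three bonds: C1-N7 forms, C1-C9 breaks and N7-N5 breaks, all in the same step.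

The forecaster reasoned that the aryl group would shift from C9 to N7 as the dinitrogen left. It reasoned that the ester group would be insulated from C1 by the methylene and the meta position. It expected a barrier close to that of an unsubstituted aroyl azide. The forecaster pictured the aryl group roughly midway between its two anchor atoms at the saddle point. It expected C1-C9 to be stretched and C1-N7 to be still long. It reasoned that breaking and forming would be balanced, and that the dinitrogen would be only partly gone. The forecaster concluded that the transition state would be central.

Now the computed structures, starting with the bond the aryl group has to leave. The optimised azide has C1-C9 at 1.49 Å at the reactant end of the path. The saddle point has C1-C9 at 1.56 Å at the transition state. The forecast of 1.80 Å for C1-C9 was 0.24 Å too long.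

Next comes the bond the aryl group has to make. Across the gap between ring carbon and nitrogen, the structure shows C1-N7 at 2.12 Å. The forecast of 2.02 Å for C1-N7 was 0.10 Å too short, which counts as a hit. Once the step is over, the same pair of atoms shows C1-N7 at 1.39 Å at the product end of the path. The remaining bond starts from N7-N5 at 1.24 Å at the reactant end of the path and reaches N7-N5 at 1.76 Å at the transition state.

Anyone planning to heat this azide asks next how high the climb is. Unless something else is named, an energy here is an electronic energy at PBE0-D3(BJ)/def2-TZVP on geometries from B3LYP-D3(BJ)/def2-SVP in the gas phase, and a barrier is counted from the minimum at the reactant end of the path. The whole step comes out at a -45.0 kcal/mol reaction energy in electronic energy between the minima at the two ends of the path at PBE0-D3(BJ)/def2-TZVP//B3LYP-D3(BJ)/def2-SVP in the gas phase. The path runs in one stage. For the climb itself, on the geometries optimised at B3LYP-D3(BJ)/def2-SVP, the saddle point's and those of the minima on both sides, the barrier in electronic energy above the minimum at the reactant end of the path in the gas phase comes to 40.9 kcal/mol at B3LYP-D3(BJ)/def2-SVP, 35.4 kcal/mol at B3LYP/6-31G(d), 35.8 kcal/mol at B3LYP-D3(BJ)/6-31G(d), 45.8 kcal/mol at PBE0-D3(BJ)/def2-SVP and 39.1 kcal/mol at PBE0-D3(BJ)/def2-TZVP. The blind forecast of 27.0 kcal/mol for the barrier in electronic energy above the minimum at the reactant end of the path at PBE0-D3(BJ)/def2-TZVP//B3LYP-D3(BJ)/def2-SVP in the gas phase was 12.1 kcal/mol too low.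

That leaves the shape of the saddle point: how far has each bond come? The bond orders are of Wiberg's kind, in the IAO basis and the charges are IAO charges, at B3LYP-D3(BJ)/def2-SVP. The structure has a C1-N7 bond order of 0.18 at the transition state, a C1-C9 bond order of 0.80 and an N7-N5 bond order of 0.52. Beside them stand a C9-N7 bond order of 1.41 and an N5-N3 bond order of 2.85.

The charges come in pairs, reactant and saddle point. The middle nitrogen of the chain has 0.36 e on N5 at the reactant end of the path and then 0.15 e on N5 at the transition state. The nitrogen bonded to the carbonyl carbon has -0.32 e on N7 at the reactant end of the path and then -0.26 e on N7 at the transition state. The ring carbon has -0.06 e on C1 at the reactant end of the path and then -0.01 e on C1 at the transition state.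

Now the bonds as shares of their whole journey. C1-N7 has made 16% of its change in bond order, and C1-C9 has made 22% of its change in bond order. For the bond to the departing nitrogen, N7-N5 has made 64% of its change in bond order. At the transition state, N7-N5 is further along than C1-N7, and at the transition state, N7-N5 is further along than C1-C9. Along the path N7-N5 changes before C1-N7, and along the path C1-C9 lags behind N7-N5. The three forming and breaking bonds have made 34% of their change in bond order on average at the transition state. The structure has a synchronicity of 0.56 at the transition state. The blind forecast that the transition state would be central does not hold: the transition state is early. On the same geometries the more reliable ωB97M-V/def2-TZVP gives this step a barrier of 31.8 kcal/mol and a reaction energy of -54.1 kcal/mol.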